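How high is the barrier of the step below, and what do its changing bonds look like at the saddle point? The reaction as drawn is `c1cc([C@H](c2ccc3ccoc3[c:7]2[O-:1])N2CCCCC2)ccn1.C[CH2:8][Br:5]>>C[CH2:8][O:1][c:7]1c([C@@H](c2ccncc2)N2CCCCC2)ccc2ccoc21.[Br-:5]`. The change drawn is an SN2 attack on an alkyl halide by an aryloxide. In the substrate the negative formal charge stands on O1, and O1 is bonded to C7, a carbon of the benzene ring of a benzofuran. One neighbour of C7 is the ring-fusion carbon that carries the furan oxygen; the other neighbour is the ring carbon that carries a stereogenic carbon, and this stereogenic carbon holds one hydrogen, a pyridine ring and the nitrogen of a piperidine ring. In the bromoethane, C8 holds a methyl group, two hydrogens and Br5. Between the two sides of the drawing O1-C8 forms and C8-Br5 breaks, and the negative formal charge stands on Br5 in the bromide of the right-hand side. How far apart do O1 and C8 stand at the transition state, how far does Br5 stand from C8, and what angle do these three atoms make? As references, the computation gives C8-Br5 measuring 1.98 Å in the path's first minimum and O1-C8 measuring 1.46 Å at the end of the path. The saddle point shows lengths of 2.05 Å for O1-C8 and 2.47 Å for C8-Br5 at the saddle point. The angle at C8 comes out with O1-C8-Br5 at 163° in the transition structure. For the electronic description of this structure, GFN2-xTB provided the Wiberg bond orders and the charges. What bond orders do the two reacting bonds carry there? The optimised structure shows a bond order of 0.32 for O1-C8 in the transition structure and a bond order of 0.50 for C8-Br5. The bond from O1 to the ring, drawn single on both sides of the reaction, comes out with a bond order of 1.31 for O1-C7. Which partner gives electrons? By the charges, the substrate has given up charge at the saddle point, and the bromoethane has taken up charge at the saddle point. What remains is the height of this saddle point. The source of both geometries and energies is OrbMol v2, a neural network potential. As for the energy, barriers start from the two partners' complex, in gas-phase free energy (1 atm, 298 K, low modes after Grimme), where nothing else is named. For the step as drawn the calculation returns a barrier of 16.1 kcal/mol. The path was followed from one starting conformer. The potential approximates ωB97M-V in def2-TZVPD.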